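`c1(cc[c:3](cc1)[CH2:2][N:6]([CH2:1]C)[C:4]([C@@H:5]1N(C(=O)Nc2ccc(Cl)cc2)CCC1)=[O:7])Cl`

Next to the moving bond stand the groups that decide what the turn has to carry. The carbonyl carbon C4 holds the oxygen O7 and the ring carbon C5, a stereocentre in a saturated ring that contains a nitrogen. That ring nitrogen bears a urea, which ends in a chlorophenyl group. The amide nitrogen N6 has no hydrogen and holds an ethyl group through its methylene carbon C1 and a chlorobenzyl group through its methylene carbon C2, with C3 as the aromatic carbon bonded to C2. The molecule is this one: `c1(cc[c:3](cc1)[CH2:2][N:6]([CH2:1]C)[C:4]([C@@H:5]1N(C(=O)Nc2ccc(Cl)cc2)CCC1)=[O:7])Cl`

The motion is a rotation around the bond from carbon to nitrogen of a tertiary amide.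

The drawing gives the connections and leaves the course of the motion open. Which group on N6 faces O7 at each end? How do the ethyl and benzyl arms stand at the transition state? Does N6 keep its bonds in the same plane on the way up? What happens to the length of C4-N6, and do C4-O7 and C4-C5 respond? Does the neighbouring bond N6-C2 stay still? What does the passage cost in energy?

Both energies and geometries come from the neural network potential OrbMol v2.

In the starting form C2 stands on the side of O7, and in the final form C1 does. At the top of the barrier the dihedral angle O7-C4-N6-C1 comes to 76°; it is about 180° in the starting form and about 10° in the final form. The torsion O7-C4-N6-C2 moves from about -5° in the starting form to -56° at the top of the barrier and to about -165° in the final form. At the top of the barrier C2 and C1 straddle the carbonyl plane and lean toward O7.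

In the starting form C4-N6 is 1.35 Å, at the top of the barrier 1.43 Å, in the final form 1.36 Å. The total of the bond angles around N6 reads about 340° at the top of the barrier, against 360° in the starting form and 360° in the final form.

Just one of the two ways over the top was calculated.

At the top of the barrier C4-O7 is 1.20 Å; it is 1.22 Å in the starting form and 1.22 Å in the final form. C4-C5 passes from 1.53 Å through 1.53 Å at the top of the barrier to 1.54 Å. N6-C2 turns as well on the way. The torsion C1-N6-C2-C3 moves from about -80° through -58° at the top of the barrier to about -45°.

The potential mimics ωB97M-V with def2-TZVPD.

The energies complete the account.

Gas-phase electronic energy is meant, counted from the first minimum, where nothing else is named.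

The turn costs a climb of 18.2 kcal/mol in electronic energy to the saddle point.

The barrier comes from one starting conformer.

The final form faces 16.6 kcal/mol in electronic energy for the reverse step. Counted from the start, the final form is 1.6 kcal/mol higher in electronic energy. The thermal treatment yields a barrier of 18.2 kcal/mol in free energy at 298 K, low modes after Grimme. In free energy at 298 K, the end minus the start is 1.9 kcal/mol.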